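Which bonds form and which break in each of the two reactions taken up in this case? The first reaction is `C[C:10](C)=[CH2:6].[H]/[N:5]=[C:2](/O)[CH3:14]>>C[C:10](C)([NH:5][C:2](O)=[CH2:14])[CH3:6]`. In it C6-H14 forms, C10-N5 forms and C14-H14 breaks. Three further bonds change their order in the drawing: C2-C14 rises to a double bond, N5-C2 drops to a single bond and C10-C6 drops to a single bond.

The labels also tell which molecule is which. One partner is an alkene: C10 carries two methyl groups and is doubly bonded to C6, a methylene end with two hydrogens. The other partner holds a carbon-nitrogen double bond between N5 and C2. N5 bears one hydrogen, unlabelled, which stays in place throughout. C2 bears a hydroxy group and a methyl group, and that methyl group is C14 with its three hydrogens, one of them H14. H14 is the atom that travels: it leaves C14 and arrives at C6, and the methylene end of the alkene becomes a methyl group. The nitrogen attaches at the other alkene carbon, N5 joining C10, the carbon with the two methyl groups. Taken in turn, C6, H14, C14, C2, N5 and C10 make up a ring of six atoms at the transition state.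

The product itself is open-chain. In it C10 carries its two original methyl groups, the methyl group made from C6, and N5, which puts a tert-butyl group on nitrogen. N5 keeps its hydrogen and now stands singly bonded between C2 and C10. C2 has the same three neighbours as at the start, N5, C14 and the hydroxy oxygen, and its double bond has moved from the nitrogen side to the carbon side. What is new on the right is a hydroxy group on a carbon-carbon double bond whose methylene end, C14, has kept two hydrogens.

The hydrogens can be counted straight off the drawing. The alkene has eight bonds to hydrogen, all to carbon. Its partner has five: three on C14, one on N5 and one on the oxygen. That makes thirteen on the left, and the product has thirteen too: nine in the tert-butyl group, two on C14, one on N5 and one on the oxygen.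

The second reaction is `O[CH:7]=[O:9].O[CH:8]=[O:1]>>O[CH:7]1[O:9][CH:8](O)[O:1]1`. C7-O1 forms and O9-C8 forms, while C7-O9 drops to a single bond and C8-O1 drops to a single bond. Each atom keeps every neighbour it had on the left. Both molecules on the left are formic acid. C7 bears one hydrogen, a hydroxy group and a double bond to O9, and C8 bears one hydrogen, a hydroxy group and a double bond to O1. Each carbon reaches to the doubly bonded oxygen of the other molecule: C7 joins O1, and C8 joins O9. The reacting atoms C7, O9, C8 and O1 form a ring of four atoms at the transition state.

The product is a ring of four atoms in which carbon and oxygen alternate. C7 and C8 are not bonded to each other; O9 and O1 link them. Each of the two carbons keeps its hydrogen and its hydroxy group and now carries two ring oxygens as well. The product holds no double bond, and its four bonds to hydrogen, two to carbon and two to oxygen, are the four that the two formic acid molecules brought in. No hydrogen carries a label in the second reaction.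

Some features of the two drawings run parallel. Neither left side holds a ring, each left side holds two double bonds, and in each reaction both of the bonds that form join one molecule to the other. Other features part. On the right the first reaction has one double bond and an open chain, the second reaction no double bond and a ring. The first reaction brings together eight heavy atoms, four from each molecule, and the second reaction six, three from each. The atoms at the changing bonds are carbon, nitrogen and hydrogen in the first reaction, carbon and oxygen in the second. The partners also differ: two distinct molecules in the first reaction, two of one compound in the second. Read side by side, one or more of the bonds that form or break in the first reaction end at a hydrogen atom, in the second reaction none does; both start from two molecules and end as one; the two are paired because their electronic barriers lie within 5.0 kcal/mol, their heavy atoms within three, they share no molecule and are not of one class.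

All barriers here stand at ωB97M-V/def2-TZVP on geometries from B3LYP-D3(BJ)/def2-SVP in the gas phase; each barrier is counted from the separated molecules. A frequency calculation at B3LYP-D3(BJ)/def2-SVP gives the zero-point and thermal terms; the temperature is 298.15 K. From electronic energy to free energy, the first reaction's barrier in kcal/mol reads 43.9 (electronic energy), 42.8 (zero-point energy added), 41.8 (enthalpy), 55.6 (free energy, harmonic, 1 atm), 53.8 (free energy, low modes after Grimme, 1 M). For the second reaction, in kcal/mol: 43.6 in electronic energy, 45.2 with zero-point energy, 44.1 as an enthalpy, 57.0 as a free energy (harmonic, 1 atm), 55.2 as a free energy (low modes after Grimme, 1 M).

On the left of each drawing stand two separate molecules, and on the right stands one. At 298.15 K a move of the standard state from 1 atm to 1 M takes 1.9 kcal/mol (RT ln 24.46) off both free-energy barriers: two molecules become one saddle point in each reaction. Apart from the standard state, the last step moves the first reaction's barrier by +0.1 and the second's by +0.1 kcal/mol: the low modes' treatment after Grimme.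

In electronic energy the two barriers lie within 1.0 kcal/mol of each other; in free energy (low modes after Grimme, 1 M) the second reaction's is the higher by 1.4 kcal/mol. Zero-point energy changes the first reaction's barrier less the second's by -2.7, the step to enthalpy by +0.1, the step to free energy by +0.9 and the last step by 0.0 kcal/mol: -1.7 kcal/mol in all, from +0.3 kcal/mol in electronic energy to -1.4 kcal/mol in free energy (low modes after Grimme, 1 M); a plus raises the first reaction's barrier against the second's. No other step moves the gap as far as zero-point energy does; that step leads in 57 of every 100 pairs of this kind (a hydrogen at the changing bonds in one reaction alone; both from two molecules to one) drawn as this one is, computed alike, in which one step leads at all; the parts of zero-point energy and of the step to free energy have opposite signs. Adding zero-point energy moves the first reaction's barrier by -1.1 and the second reaction's by +1.6 kcal/mol: the first reaction's step is the lower by 2.7 kcal/mol.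

C14-H14 sits in the methyl group of the nitrogen-bearing molecule, where C14 is bonded to C2. Above 2,500 cm-1 the first reaction has thirteen modes in the two separate molecules and twelve at the saddle point, the second four and four; in both the first count equals the number of bonds to hydrogen atoms; in the first reaction one bond to hydrogen breaks, C14-H14, and one such mode is missing at the saddle point; in the second reaction none breaks and none is missing. Set the bonds to hydrogen in the drawings on one side and everything else on the other, and the modes above 2,500 cm-1 move the first reaction's barrier by -4.3 and the second's by +0.2 kcal/mol: the first reaction's part is the lower by 4.5 kcal/mol; all other modes together move the first's by +3.2 and the second's by +1.4 kcal/mol. For the alkene with its partner, set beside the two formic acid molecules, as in 67 of 100 pairs of this kind, the reaction with a hydrogen among the atoms whose bonds form or break has the lower zero-point step; this share is counted over all pairs of the kind, and asks only which zero-point step is the lower. The modes above 2,500 cm-1 are the stretches of the bonds to hydrogen; in the first reaction the hydrogen whose bond breaks has no such stretch at the saddle point, and that stretch's zero-point energy comes off the barrier; the modes above 2,500 cm-1 put 4.5 kcal/mol between the two zero-point steps, and all other modes together take back 1.8 kcal/mol of it.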